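The forecaster's first thought on seeing `C=CC` and `NOC=O` was that this would be an exchange among four atoms, done in one go. I write the reaction out for myself: `C=[CH:6]C.N[O:5][CH:9]=O>>C=[C:6](C)[CH:9]=O.N[OH:5]`. I read off what has to happen. C6-H6 breaks. C9-O5 breaks. C6-C9 forms. H6-O5 forms. The hydrogen goes from the inner alkene carbon to the oxygen that carries the amino group. The formyl carbon goes the other way, from that oxygen to C6. I fix the names now: partner A is `C=[CH:6]C`, which bears H6 and C6, and partner B is `N[O:5][CH:9]=O`, which bears O5 and C9.

Now the reasoning from the structures alone. The forecaster pictured C6, H6, O5 and C9 as a kite-shaped ring at the top of the path. It reasoned that the hydrogen would have to cross from C6 to O5 while C9 was pushed within bonding reach of C6. Orbital overlap in so tight a ring was expected to be poor along the way. The forecaster judged the vinylic bond to hydrogen to be a strong one. It thought that the methyl group and the neighbouring double bond would do little to steady negative character growing on C6. On the other side, the forecaster argued that the formyl carbon should accept a new bond readily. The oxygen bearing nitrogen was expected to leave reasonably well and to take up a proton decently. The forecaster concluded that the barrier would be very high, since the tight ring and the stretching of the strong bond to hydrogen should govern it. It expected C6-H6 to be clearly lengthened at the top. It expected H6-O5 to be at about the midpoint of its making there. The transition state as a whole was expected to be central between the two ends.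

I go through the calculation in the same order, geometry before energy. The optimised saddle point is a ring of four reacting atoms, and the path runs in one stage. I start with the hydrogen. In the starting complex the calculation has C6-H6 at 1.10 Å at the reactant end of the path. At the top I find C6-H6 at 1.34 Å at the transition state. On that stretch: the forecast of 1.40 Å for C6-H6 is 0.06 Å longer than the calculated value and counts as a hit. Next comes the other side of the same hydrogen, where the saddle point shows H6-O5 at 1.29 Å, against H6-O5 at 0.97 Å at the product end of the path. The blind forecast of 1.25 Å for H6-O5 at the transition state is 0.04 Å shorter than the calculated value and counts as a hit.

The two heavy-atom bonds remain. The saddle point has C6-C9 at 1.92 Å and C9-O5 at 1.71 Å. What moves in the imaginary mode? The structure has a single imaginary frequency of 1523i cm-1. Within it, C6-H6 makes up 52% of the stretching of the four forming and breaking bonds in the imaginary mode, and H6-O5 makes up 47% of the stretching of the four forming and breaking bonds in the imaginary mode.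

How far have the bonds come? I need a measure, so I settle it: by bond order is meant the Wiberg bond order in the IAO basis, by charge the IAO charge, at B3LYP-D3(BJ)/def2-SVP. For the breaking pair, C6-H6 has made 55% of its change in bond order at the transition state, and C9-O5 has made 51% of its change in bond order. For the forming pair, C6-C9 has made 45% of its change in bond order, and H6-O5 has made 40% of its change in bond order. I take the overall figure as well: on average the four forming and breaking bonds stand at 48% of their change in bond order. As to where the saddle point lies between the two ends, the blind forecast that the transition state would be central holds: the transition state is central.

I check the flow of charge between the molecules too: partner A has given up 0.21 e of charge at the transition state.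

Now the energy. I state the convention once: what follows is electronic energy at ωB97M-V/def2-TZVP on geometries from B3LYP-D3(BJ)/def2-SVP in the gas phase wherever nothing else is named, with each barrier counted from the complex of the two partners. I ask what the deformation of each molecule costs. The 23.9 kcal/mol of electronic energy to distort partner A, the 40.4 kcal/mol of electronic energy to distort partner B and the electronic interaction energy of -0.2 kcal/mol between them add up to the barrier of 64.1 kcal/mol in electronic energy above the separated molecules at B3LYP-D3(BJ)/def2-SVP in the gas phase. Across the two ends of the path the computed balance is a reaction energy of 4.9 kcal/mol in electronic energy between the minima at the two ends of the path at ωB97M-V/def2-TZVP//B3LYP-D3(BJ)/def2-SVP in the gas phase. The climb itself comes out as a 73.8 kcal/mol barrier in electronic energy above the complex of the two partners at ωB97M-V/def2-TZVP//B3LYP-D3(BJ)/def2-SVP in the gas phase. Set against that number, the blind forecast of 58.0 kcal/mol for the barrier in electronic energy above the complex of the two partners at ωB97M-V/def2-TZVP//B3LYP-D3(BJ)/def2-SVP in the gas phase lies 15.8 kcal/mol under the calculated value.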